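The forecaster could see the structures, the bonds that change, the level and the medium. It could see no number from the calculation. So I start where it started, with the drawing.

Here is the step as drawn: `COC[NH2+:4][BH3-:5].c1coc(C[CH:7]=[O:2])c1>>COC[NH:4][BH2:5].c1coc(C[CH2:7][OH:2])c1`.

As drawn, from left to right, this step is a transfer of two hydrogens from an amine borane to a carbonyl group.

Partner A is `[BH3-:5][NH2+:4]COC`, which bears N4, B5, H5 and H4, and partner B is `[O:2]=[CH:7]Cc1ccco1`, which bears O2 and C7.

I read the drawing. N4 carries H4 and a methoxymethyl group. B5 carries H5. C7 is the carbonyl carbon, double-bonded to O2, and a methylene joins it to the furan ring. Two bonds form, H4-O2 and H5-C7. Two break, H4-N4 and B5-H5.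

Now the forecast. The forecaster reasoned that the hydrogen on boron would leave as a hydride and the one on nitrogen as a proton. It reasoned that the two transfers should reinforce one another. The forecaster judged that the methoxymethyl group would have a small net effect on the barrier. The forecaster reasoned that the methylene would keep the furan ring from conjugating with C7. The aldehyde should then be an easy substrate, and the barrier should sit in the middle of the range for this step. The forecaster expected B5-H5 to be stretched beyond its resting length. It thought H5-C7 would still be elongated relative to its final value. The forecaster concluded that the transition state should be central, with both bonds changed to comparable degrees.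

I turn to the energy. Here the level is ωB97X-D/def2-TZVP//B3LYP-D3(BJ)/def2-SVP in the gas phase, energies are told in electronic energy and a barrier is measured from the complex of the two partners, save where something else is named. The path has a single stage. Across the step I count a -23.8 kcal/mol reaction energy at ωB97X-D/def2-TZVP//B3LYP-D3(BJ)/def2-SVP in the gas phase, in electronic energy, between the minima at the two ends of the path. How high is the climb? The calculation gives a barrier of 11.4 kcal/mol at ωB97X-D/def2-TZVP//B3LYP-D3(BJ)/def2-SVP in the gas phase, in electronic energy, above the complex of the two partners. The blind forecast of 17.0 kcal/mol for the barrier in electronic energy above the complex of the two partners at ωB97X-D/def2-TZVP//B3LYP-D3(BJ)/def2-SVP in the gas phase was 5.6 kcal/mol too high.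

What does the climb pay for? Bending the partners costs energy: the electronic distortion energy of partner A at B3LYP-D3(BJ)/def2-SVP in the gas phase, 19.6 kcal/mol, is larger than that of partner B, 16.4 kcal/mol. Once bent, the partners meet with an electronic interaction energy of -41.7 kcal/mol between the two distorted partners at the transition state at B3LYP-D3(BJ)/def2-SVP in the gas phase.

Next, the geometry, on the boron side. I begin from B5-H5 at 1.23 Å at the reactant end of the path. Then comes B5-H5 at 1.38 Å at the transition state. The forecast of 1.38 Å for B5-H5 was exactly right, which counts as a hit.

I cross to the carbon side. The target is H5-C7 at 1.11 Å at the product end of the path. The calculation places H5-C7 at 1.36 Å at the transition state. The forecast of 1.45 Å for H5-C7 was 0.09 Å too long, which counts as a hit.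

H4 has its own pair of bonds. The optimised structure has H4-N4 at 1.13 Å and H4-O2 at 1.39 Å. This saddle point carries a single imaginary frequency of 613i cm-1.

Now I switch from lengths to electrons. Bond orders are Wiberg bond orders in the IAO basis and charges are IAO charges, at B3LYP-D3(BJ)/def2-SVP. Charge moves as well. On O2 I set -0.41 e on O2 at the reactant end of the path beside -0.56 e on O2 at the transition state. On B5 I set -0.36 e on B5 at the reactant end of the path beside -0.16 e on B5 at the transition state.

I take the two forming bonds. The bond order of H5-C7 at the transition state, 0.45, is larger than that of H4-O2, 0.27. I take the two breaking bonds. The bond order of H4-N4 at the transition state, 0.62, is larger than that of B5-H5, 0.49.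

How far has each one come? H5-C7 has covered 47% of the way to its product bond order at the transition state, and B5-H5 has covered 49% of the way to its product bond order. H4-O2 has covered 30% of the way to its product bond order, and H4-N4 has covered 27% of the way to its product bond order. On average the four forming and breaking bonds stand at 38% of their change in bond order.

One question remains: the position of the saddle point on the path. The blind forecast that the transition state would be central does not hold: the saddle point is early.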